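In `c1ccc([C:4]#[N+:1][S-:2])cc1` a phenyl ring sits on C4, N1 stands next to it with a formal positive charge, and S2 at the end of the chain carries a formal negative charge. In `C[Se][CH:8]=[CH2:6]` a selenium atom bearing a methyl group sits on C8, while C6 is the bare methylene end of the double bond. The two partners give the product `C[Se][C@H:8]1[C:4](c2ccccc2)=[N:1][S:2][CH2:6]1`, which holds a five-membered ring. C4-C8 forms, S2-C6 forms, and C8-C6 drops to a single bond. C4-N1 is drawn triple on the left and double on the right.

The step drawn here, read from left to right, is a 1,3-dipolar cycloaddition of a nitrile sulfide to an alkene.

The forecaster reasoned that the dipole was fragile and that its frontier orbital gap toward ordinary alkenes was small. The selenium should raise the alkene's highest occupied orbital, and the phenyl group should lower the dipole's lowest unoccupied orbital. Bending the dipole out of line should cost some energy. An electron-rich alkene should still bring the barrier below that of a plain alkene. For the reaction energy, the forecaster reasoned that two pi bonds would give way to two new sigma bonds. The dipole's loss of charge separation should stabilise the product. A sulfur-carbon bond weaker than a carbon-carbon bond should temper the release of energy, and the new ring should carry some cost of its own.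

Turning to the calculation, unless the sentence names something else, read every energy as electronic energy at ωB97M-V/def2-TZVP on geometries from B3LYP-D3(BJ)/def2-SVP in the gas phase and every barrier as measured from the separated molecules. The saddle point of this step lies at a 9.3 kcal/mol barrier at ωB97M-V/def2-TZVP//B3LYP-D3(BJ)/def2-SVP in the gas phase, in electronic energy, above the separated molecules. The blind forecast of 11.0 kcal/mol for the barrier in electronic energy above the separated molecules at ωB97M-V/def2-TZVP//B3LYP-D3(BJ)/def2-SVP in the gas phase proved 1.7 kcal/mol too high, which counts as a hit.

Zero-point energy is the vibrational energy that a molecule keeps even at absolute zero. With that term included, the step shows a 10.2 kcal/mol barrier at ωB97M-V/def2-TZVP//B3LYP-D3(BJ)/def2-SVP in the gas phase, in electronic energy with zero-point energy, above the separated molecules. Seen as a shift, at B3LYP-D3(BJ)/def2-SVP in the gas phase, electronic energy with zero-point energy in place of electronic energy moves the barrier, counted from the separated molecules, by 0.9 kcal/mol: the two values count as about the same. Thermal terms come next, and the step then has a 9.8 kcal/mol barrier at ωB97M-V/def2-TZVP//B3LYP-D3(BJ)/def2-SVP in the gas phase, in enthalpy, above the separated molecules.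

Free energy is the next kind, with a 22.9 kcal/mol barrier at ωB97M-V/def2-TZVP//B3LYP-D3(BJ)/def2-SVP in the gas phase, in free energy (harmonic, 1 atm), above the separated molecules as its first entry. Expressed as a shift, at B3LYP-D3(BJ)/def2-SVP in the gas phase, free energy (harmonic, 1 atm) in place of electronic energy raises the barrier, counted from the separated molecules, by 13.6 kcal/mol. The low-mode treatment gives a 23.7 kcal/mol barrier at ωB97M-V/def2-TZVP//B3LYP-D3(BJ)/def2-SVP in the gas phase, in free energy (low modes after Grimme, 1 atm), above the separated molecules. A change of standard state brings a 21.8 kcal/mol barrier at ωB97M-V/def2-TZVP//B3LYP-D3(BJ)/def2-SVP in the gas phase, in free energy (low modes after Grimme, 1 M), above the separated molecules. The harmonic counterpart is a 21.0 kcal/mol barrier at ωB97M-V/def2-TZVP//B3LYP-D3(BJ)/def2-SVP in the gas phase, in free energy (harmonic, 1 M), above the separated molecules.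

Now the far side of the path. The geometry method yields a -36.9 kcal/mol reaction energy at B3LYP-D3(BJ)/def2-SVP in the gas phase, in electronic energy, between the minima at the two ends of the path. The path ends with a -45.7 kcal/mol reaction energy at ωB97M-V/def2-TZVP//B3LYP-D3(BJ)/def2-SVP in the gas phase, in electronic energy, between the minima at the two ends of the path. The free species show a -52.8 kcal/mol reaction energy at ωB97M-V/def2-TZVP//B3LYP-D3(BJ)/def2-SVP in the gas phase, in electronic energy, between the separate, relaxed molecules of the two sides. The blind forecast of -45.0 kcal/mol for the reaction energy in electronic energy between the separate, relaxed molecules of the two sides at ωB97M-V/def2-TZVP//B3LYP-D3(BJ)/def2-SVP in the gas phase proved 7.8 kcal/mol too high.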